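On the reactant side of `CO[C:4]1=[C:1](OC(C)(C)C)[CH2:3][N:6]=[N:5][CH2:9]1>>CO[C:4]([C:1](OC(C)(C)C)=[CH2:3])=[CH2:9].[N:6]#[N:5]`, a tert-butoxy group sits on C1 and a methoxy group on C4, the two carbons of the ring's carbon-carbon double bond. Next to them stand two methylene carbons: C3 is bonded to C1 and N6, and C9 is bonded to C4 and N5.

The step drawn here, read from left to right, is a retro-Diels-Alder loss of dinitrogen from a 3,6-dihydropyridazine to a diene.

What is each molecule? The reactant `COC1=C(OC(C)(C)C)CN=NC1` is a six-membered ring of four carbons and two adjacent nitrogens. The product side holds two molecules: the open-chain diene `C=C(OC)C(=C)OC(C)(C)C` and dinitrogen `N#N`.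

Which bonds are gone? C3-N6 breaks and C9-N5 breaks, so both links between ring carbon and nitrogen are lost and the ring opens.

Which bonds are new on the product side? No bond joins two atoms that were unbonded in the reactant. The new double bonds lie along existing links: C3-C1 rises to a double bond, and C4-C9 rises to a double bond. C1-C4 drops to a single bond and links the two halves of the diene. N5-N6, drawn double in the ring, is the triple bond of dinitrogen.

Reaction energies are differences between the separate, relaxed molecules of the two sides; both levels are run on one set of geometries, from B3LYP-D3(BJ)/def2-SVP; electronic energies in the gas phase are used throughout.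

This step's reaction energy reads -36.0 kcal/mol at B3LYP-D3(BJ)/def2-SVP and -41.5 kcal/mol at ωB97M-V/def2-TZVP: the reaction energy shifts by -5.5 kcal/mol.

For this class (345 counted steps), shifts run from -6.5 kcal/mol to -3.4 kcal/mol in eight cases of ten, with a median of -5.0 kcal/mol; this step, one of those counted, lies inside that span.

Given a further step of the class, the class's rule gives that step's reaction energy at ωB97M-V/def2-TZVP as the one at B3LYP-D3(BJ)/def2-SVP less 5.0 kcal/mol, with a margin of 1.6 kcal/mol, as far as that span reaches from the median; that margin is on the change of level alone.

This step by the rule: -36.0 kcal/mol less 5.0 kcal/mol comes to -41.0 kcal/mol, where ωB97M-V/def2-TZVP gives -41.5 kcal/mol, 0.5 kcal/mol away, inside the margin.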